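I start at the reactant end of the path and write the step down: `C[O:3][C:8][CH2:6]c1ccc(C#N)cc1>>C[O:3]/[CH:8]=[CH:6]/c1ccc(C#N)cc1`. The step drawn here, read from left to right, is a 1,2-shift of hydrogen in a singlet carbene. Now I read the left side atom by atom. C8 is the carbene carbon, and it has two neighbours, O3 and C6. O3 carries a methyl group. C6 has four neighbours: C8, H6, another hydrogen and a carbon of a benzene ring. That ring carries a cyano group on the ring carbon opposite the one bonded to C6.

Then the right side. C8 now has three neighbours: O3, C6 and the former H6. C6 has three: C8, the other hydrogen and the ring carbon. C6 and C8 are joined by a double bond. The methyl group, the ring and the cyano group are drawn alike on both sides. Both sides hold the same atoms, so nothing enters and nothing leaves. Of all these atoms, H6 is the one that changes its partner. H6-C8 forms. H6-C6 breaks. C6-C8 gains double-bond character. I commit to this as my reading of the drawing.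

From here on I need numbers, and I fix their terms. The level is B3LYP-D3(BJ)/def2-SVP in the gas phase and the energies are given in electronic energy, unless something else is named; a barrier is counted from the minimum at the reactant end of the path. Bond orders are Wiberg bond orders in the IAO basis and charges are IAO charges.

I take H6 and its two carbon partners, C6 and C8. My eyes stay on H6-C8 and H6-C6. 3% into the stretch of the path in which the bonds change, the electronic energy at B3LYP-D3(BJ)/def2-SVP in the gas phase stands at 3.7 kcal/mol above the minimum at the reactant end of the path; H6-C8 is 1.89 Å long (bond order 0.06), H6-C6 is 1.13 Å long (0.85).

Next comes the saddle point itself. Where does the transition state lie? The transition state lies at 58% of the stretch of the path in which the bonds change. How much of the change in bond order stands at that saddle point? The two forming and breaking bonds have made 49% of their change in bond order at the transition state, on average: by that measure (under 40% early, over 60% late) it is central; where it lies on the way, in per cent of the stretch, is another measure. Along the path the bonds change in one stage.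

I move on to the height. How high is the climb to the transition state? The calculation gives an 18.9 kcal/mol barrier in electronic energy above the minimum at the reactant end of the path at B3LYP-D3(BJ)/def2-SVP in the gas phase. Beside it stands a 20.9 kcal/mol barrier in electronic energy above the minimum at the reactant end of the path at ωB97M-V/def2-TZVP//B3LYP-D3(BJ)/def2-SVP in the gas phase.

I return to H6 and look again at H6-C8 and H6-C6. 93% into the stretch of the path in which the bonds change, the electronic energy at B3LYP-D3(BJ)/def2-SVP in the gas phase stands at 5.0 kcal/mol below the minimum at the reactant end of the path; H6-C8 is 1.15 Å long (bond order 0.85), H6-C6 is 1.70 Å long (0.07). At 93% of that stretch the path is not yet at its end: the energy there lies 50.9 kcal/mol above the minimum at the product end of the path. The step as a whole has a reaction energy in electronic energy between the minima at the two ends of the path at B3LYP-D3(BJ)/def2-SVP in the gas phase that comes to -55.9 kcal/mol.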